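`N[CH:1](C[C:4](O)=[O:3])[OH:6]`

What barrier does this step have in two kinds of calculation, and what do I allow for on a next step of its kind?

Let us start with the drawing, where an amino group and a hydroxyl group sit on C1 and a carboxylic acid group is built on C4: `N[CH:1](C[C:4](O)=[O:3])[OH:6]>>N[C:1](C[CH:4](O)[OH:3])=[O:6]`. What changes in this step is this: a carbon-hydrogen bond forms, a hydrogen-oxygen bond forms, a carbon-hydrogen bond breaks, a hydrogen-oxygen bond breaks, a carbon-oxygen single bond becomes a double bond and a carbon-oxygen double bond becomes a single bond; the class of this step holds steps that start from one molecule, taken from two public data sets and computed anew, that share one pattern of such changes with it. Membership goes by the changing bonds and by which of them share an atom, not by what else the molecule bears; the largest member has 10 non-hydrogen atoms.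

The reactant is a three-carbon acid. C1 bears the amino group, the hydroxyl group made up of O6 and H6, the hydrogen H1 and a methylene group. That methylene group links C1 to C4, the acid carbon, whose doubly bonded oxygen is O3 and whose other oxygen is a hydroxyl oxygen. Two hydrogens change places within this one molecule, each passing from the C1 end to the C4 end. C1-H1 breaks and C4-H1 forms, so H1 ends up on the acid carbon. O6-H6 breaks and O3-H6 forms, so H6 ends up on O3. C1-O6 rises to a double bond, and C4-O3 drops to a single bond. At the saddle point the reacting atoms C1, H1, C4, O3, H6 and O6 form a ring of six atoms. The product is an amide at C1, with O6 as its carbonyl oxygen, and C4 now bears two hydroxyl groups and the former H1.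

Electronic energies in the gas phase, barriers from the minimum at the reactant end of the path; both levels on geometries from B3LYP-D3(BJ)/def2-SVP. Between B3LYP-D3(BJ)/def2-SVP and ωB97M-V/def2-TZVP this step's barrier moves by +6.0 kcal/mol: from 53.1 kcal/mol to 59.1 kcal/mol. Among the 80 steps of its class computed alike the median move is +3.2 kcal/mol; between +1.9 kcal/mol and +5.4 kcal/mol lie eight of ten: this step lies over the upper end of that span. The barrier at ωB97M-V/def2-TZVP of a next step computed alike is estimated by its barrier at B3LYP-D3(BJ)/def2-SVP with the class's median added, give or take 2.2 kcal/mol: it held in eight of ten or more of these steps. Taken as it is, this step's barrier at B3LYP-D3(BJ)/def2-SVP misses the one at ωB97M-V/def2-TZVP by 6.0 kcal/mol; once the median is added the distance is 2.8 kcal/mol (the sum: 56.3 kcal/mol): outside the allowance. This step belongs to the 80 steps counted.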